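`C[C:4](C)([CH:1]=O)[CH:8](O)O`

Let me list the bonds. C1-H8 forms. C8-H8 breaks. C4-C1 breaks. C4-C8 rises to a double bond. That is the whole ledger, and I hold on to it.

Now the molecule. I start from `C[C:4](C)([CH:1]=O)[CH:8](O)O`. C4 is the quaternary carbon: it carries two methyl groups, the aldehyde carbon C1 and the carbon C8. C8 bears two hydroxyl groups and the hydrogen H8. H8 has to travel from C8 to C1, and C1 has to let go of C4. What leaves is `[CH2:1]=O`, with the former H8 now on C1. What stays is `C[C:4](C)=[C:8](O)O`, with the two hydroxyl groups still on C8 and the two methyl groups still on C4.

Which atoms take part? C1, C4, C8 and H8. At the saddle point these reacting atoms form a ring of four atoms. I commit to that picture: one hydrogen handed across, one carbon-carbon bond given up, all in the same step.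

The saddle point and the minima on both sides of it were optimised at B3LYP-D3(BJ)/def2-SVP. Every other level is a single point on those geometries. I need a convention before I touch any energy: energies are given in electronic energy at B3LYP-D3(BJ)/def2-SVP in the gas phase, unless something else is named, and a barrier is counted from the minimum at the reactant end of the path.

What is open? How high is the barrier at the level of the geometries? By how much does it differ at each of the other three levels? Does the dispersion term matter for this number? I leave these as questions and go through the levels by name.

I begin with the same functional and basis set, taken bare of the dispersion term. Here, in electronic energy in the gas phase, the change from B3LYP-D3(BJ)/def2-SVP to B3LYP/def2-SVP//B3LYP-D3(BJ)/def2-SVP moves the barrier, counted from the minimum at the reactant end of the path, by 0.1 kcal/mol, which counts as about the same.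

Next level. As the single points have it, in electronic energy in the gas phase, the change from B3LYP-D3(BJ)/def2-SVP to M06-2X/def2-TZVP//B3LYP-D3(BJ)/def2-SVP raises the barrier, counted from the minimum at the reactant end of the path, by 5.4 kcal/mol.

Then the remaining level. On the same geometries, in electronic energy in the gas phase, the change from B3LYP-D3(BJ)/def2-SVP to ωB97M-V/def2-TZVP//B3LYP-D3(BJ)/def2-SVP raises the barrier, counted from the minimum at the reactant end of the path, by 4.8 kcal/mol.

Those are the shifts. Now I want the barriers themselves, in the same order of levels, for this one transfer of H8 and this one loss of C1 from C4. According to the calculation, the barrier in electronic energy above the minimum at the reactant end of the path in the gas phase, always with the saddle point and the minima on both sides as optimised at B3LYP-D3(BJ)/def2-SVP, comes to 59.3 kcal/mol at B3LYP-D3(BJ)/def2-SVP, 59.4 kcal/mol at B3LYP/def2-SVP, 64.7 kcal/mol at M06-2X/def2-TZVP and 64.1 kcal/mol at ωB97M-V/def2-TZVP.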